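`C/[N:1]=[N+:5](\C)[N-:6]C1CC1.C[C:9]#[CH:8]>>C[N:1]1[N:5](C)[N:6](C2CC2)[C:9](C)=[CH:8]1`

`C/[N:1]=[N+:5](\C)[N-:6]C(=O)C(F)(F)F.C[C:9]#[CH:8]>>C[N:1]1[N:5](C)[N:6](C(=O)C(F)(F)F)[C:9](C)=[CH:8]1`

Each of the two reactions drawn here, read from left to right, is a 1,3-dipolar cycloaddition of an azimine to an alkyne.

The cyclopropyl member and the trifluoroacetyl member share the alkyne and the three-nitrogen chain. The alkyne is propyne: C8 is its terminal carbon, bearing hydrogen, and C9 carries the methyl group. The chain runs N1, N5, N6. N1 bears a methyl group and is double-bonded to N5, which bears a second methyl group and the formal positive charge; N6 holds the formal negative charge. In both members two bonds form, N1-C8 and N6-C9, joining the ends of the chain to the two alkyne carbons. No bond breaks as drawn. N1-N5 drops to a single bond, and C8-C9, triple in propyne, stands as a double bond in the product. The one group that differs is the substituent on N6, an atom that gains a bond: in the cyclopropyl member N6 carries a three-membered carbon ring through one of its carbons, and in the trifluoroacetyl member it carries a carbonyl carbon bonded to a trifluoromethyl group. Each product is a ring of five atoms, N1, N5, N6, C9 and C8, with methyl groups on N1, N5 and C9, hydrogen on C8, and the varied group on N6.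

The numbers compared are electronic energies at B3LYP-D3(BJ)/def2-SVP; both members' barriers are counted from the separated molecules; the energies in both media rest on the geometries optimised in the gas phase; gaps of 1.0 kcal/mol or less are left uncalled.

The cyclopropyl member's barrier stands at 13.2 kcal/mol and the trifluoroacetyl member's at 6.0 kcal/mol in the gas phase: the two lie 7.2 kcal/mol apart, and the trifluoroacetyl member has the lower barrier.

The barriers in a conductor-like polarizable continuum model of acetonitrile are 17.3 kcal/mol for the cyclopropyl member and 11.8 kcal/mol for the trifluoroacetyl member; between the two lies a gap of 5.5 kcal/mol, the trifluoroacetyl member being the lower.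

Between the gas phase and the conductor-like model of acetonitrile the two barriers move by +4.1 kcal/mol (the cyclopropyl member) and +5.8 kcal/mol (the trifluoroacetyl member); with its sign, as the trifluoroacetyl member's barrier less the cyclopropyl member's, the gap reads -7.2 kcal/mol and then -5.5 kcal/mol: a move of 1.7 kcal/mol.

With 354 pairs of 297 reactions of this class counted, the median size of a barrier's move is 3.7 kcal/mol, that of a gap's move 1.1 kcal/mol; 2.1 kcal/mol or less is the move of eight gaps in ten; of the 213 pairs whose gap is called in the gas phase, the order in the conductor-like model of acetonitrile is the same in 173, the reverse in 2 and too close to call in 38; the class's count takes in this pair too.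

Where a further pair of the class comes in, the gap in the gas phase stands for the gap in the conductor-like model of acetonitrile, give or take 2.1 kcal/mol in eight cases of ten; against a gap's 1.1 kcal/mol, a barrier's own median move is 3.7 kcal/mol: twice as much or more; the 2.1 kcal/mol comes from the spread of the gaps' moves and says nothing of the error of the continuum model.

This pair's gap moves by 1.7 kcal/mol, within the allowance of 2.1 kcal/mol; and the order stands: the lower barrier is the trifluoroacetyl member's in the gas phase and in the conductor-like model of acetonitrile.

How often such an estimate holds was counted on some computed cases of the class; for further cases it may hold less often.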